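`CN(C)C(=O)[N-:3]/[N+:4](C)=[N:6]/C.[CH:1]#[CH:2]>>CN(C)C(=O)[N:3]1[N:4](C)[N:6](C)[CH:1]=[CH:2]1`

`C/[N:6]=[N+:4](\C)[N-:3]C(=O)C(F)(F)F.[CH:1]#[CH:2]>>C[N:6]1[N:4](C)[N:3](C(=O)C(F)(F)F)[CH:2]=[CH:1]1`

One class holds both reactions shown: taken from left to right as drawn, either one is a 1,3-dipolar cycloaddition of an azimine to an alkyne.

The dimethylcarbamoyl member and the trifluoroacetyl member share everything but one group. On the left-hand side of each stand two molecules: an azimine, a chain of three nitrogens N3, N4 and N6, and the alkyne, with its carbons C1 and C2 and a hydrogen on each. In the azimine, N4 carries a methyl group and a formal plus charge, N6 carries a methyl group and a double bond to N4, and N3 carries a formal minus charge and the acyl group. On the right-hand side of each stands one molecule with a five-membered ring and no formal charges. Around the ring run N3, N4, N6, C1 and C2. Two new bonds are there that the left-hand side lacks: N6-C1 and N3-C2. N6-N4 drops to a single bond, and the triple bond C1-C2 is a double bond on the right. No link between two atoms is gone altogether. The changed group is the one on N3: the dimethylcarbamoyl group in the dimethylcarbamoyl member, the trifluoroacetyl group in the trifluoroacetyl member. It is bonded to N3 through its carbonyl carbon on both sides, so it sits directly on an atom whose bonds change.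

The same structures, those optimised at B3LYP-D3(BJ)/def2-SVP, are used at both levels; a difference of 1.0 kcal/mol or less is too close to call; above that, the lower reaction energy is the more negative or less positive one; a reaction energy is, for both members, the difference between the separate, relaxed molecules of the two sides, left-hand side subtracted from right-hand side; gas phase and electronic energy are common to the four reaction energies.

The dimethylcarbamoyl member has a reaction energy of -56.8 kcal/mol at M06-2X/def2-TZVP, the trifluoroacetyl member one of -59.5 kcal/mol; the two differ by 2.7 kcal/mol, with the trifluoroacetyl member the lower.

At ωB97M-V/def2-TZVP, -59.1 kcal/mol is computed as the reaction energy of the dimethylcarbamoyl member, -61.0 kcal/mol as that of the trifluoroacetyl member; the difference comes to 1.9 kcal/mol, and the lower value belongs to the trifluoroacetyl member.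

The trifluoroacetyl member's reaction energy less the dimethylcarbamoyl member's equals the energy of an exchange on paper, in which the trifluoroacetyl member's reaction runs forwards and the dimethylcarbamoyl member's backwards.

On going from M06-2X/def2-TZVP to ωB97M-V/def2-TZVP the reaction energy of the dimethylcarbamoyl member shifts by -2.3 kcal/mol, the one of the trifluoroacetyl member by -1.5 kcal/mol; the difference reads -2.7 kcal/mol at M06-2X/def2-TZVP and -1.9 kcal/mol at ωB97M-V/def2-TZVP and so changes by 0.8 kcal/mol.

Within the class (590 counted pairs from 390 reactions), by size, reaction energies shift by 2.8 kcal/mol in the median and differences change by 0.3 kcal/mol; eight in ten differences change by no more than 0.7 kcal/mol; for the 488 pairs that can be ranked at M06-2X/def2-TZVP, the ranking at ωB97M-V/def2-TZVP is the same in 459, reversed in none and too close to call in 29; this pair was itself counted for the class.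

If a further pair from the class is to be judged, the difference at ωB97M-V/def2-TZVP can be put equal to the one at M06-2X/def2-TZVP, a rule that is off by 0.7 kcal/mol or less eight times out of ten; the ranking is kept in 459 of 488 ranked pairs; a difference changes by 0.3 kcal/mol in the median, a reaction energy on its own shifts by 2.8 kcal/mol: at least twice as much; the counts compare one setting with the other and give no verdict on either level.

For this pair the rule is off by 0.8 kcal/mol, a miss outside the 0.7 kcal/mol that covers eight pairs in ten; the trifluoroacetyl member stays the lower member, at M06-2X/def2-TZVP and at ωB97M-V/def2-TZVP.

How often such an estimate holds was counted on some computed cases of the class; for further cases it may hold less often.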